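`C[CH:15]=[CH2:4].N1[N:14]([CH3:13])[CH2:8]1>>C[CH:15]([CH3:4])[CH2:8]N[N:14]=[CH2:13]` is the first reaction. Two bonds form in it, C4-H13 and C15-C8, and two break, C13-H13 and C8-N14. `[O-:10][NH+:3]=[CH2:11].N[C:7](=O)[CH3:6]>>N[C:7](=O)[O:10][NH:3][CH2:11][CH3:6]` is the second reaction. Two bonds form there as well, C11-C6 and C7-O10, and one breaks, C6-C7.

The first reaction starts from two small molecules. Propene, `[CH2:4]=[CH:15]C`, brings a methyl group on C15 and a carbon-carbon double bond, C15-C4, with C4 as the methylene end. Its partner, `[CH3:13][N:14]1[CH2:8]N1`, is a three-membered ring of two nitrogens and one carbon. The ring atoms are N14, C8 and a nitrogen without a label that carries one hydrogen. N14 bears a methyl group, C13, and H13 is one of the hydrogens of that methyl group. C8 is the methylene carbon of the ring, bonded to both nitrogens.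

Follow H13 through the drawing. It starts on C13 and ends on C4, so C13-H13 breaks, C4-H13 forms, and the methylene end of propene becomes a methyl group. The other carbon of the double bond, C15, takes up C8: C15-C8 forms and C15-C4 drops to a single bond. C8-N14 breaks in the same step, and the ring is open. C8 keeps its bond to the unlabelled nitrogen, and that nitrogen keeps its bond to N14, so the three ring atoms now stand in an open chain. Stripped of H13, C13 is a methylene end, and C13-N14 rises to a double bond. The reacting atoms form a ring of six atoms at the transition state: C15, C4, H13, C13, N14 and C8.

One molecule stands at the end, `[CH2:13]=[N:14]N[CH2:8][CH:15](C)[CH3:4]`. C15 now carries two methyl groups, the old one and the new one at C4, along with C8. C8 is bonded to a nitrogen that carries one hydrogen, that nitrogen is bonded to N14, and N14 is double-bonded to the methylene carbon C13. The start had a ring and a carbon-carbon double bond; the end has an open chain and a carbon-nitrogen double bond.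

The second reaction also starts from two small molecules. One is `[CH2:11]=[NH+:3][O-:10]`, a chain of three atoms: C11, N3 and O10. C11 is a methylene end, double-bonded to N3. N3 carries a hydrogen and a formal plus charge, and O10 carries a formal minus charge. The other is acetamide, `[CH3:6][C:7](N)=O`. C7 is its carbonyl carbon, bonded to the carbonyl oxygen, an amino group and the methyl carbon C6.

What travels here is a whole methyl group. C6-C7 breaks, C11-C6 forms, and C6 ends on C11 with its three hydrogens still on it. C7 takes O10 in exchange, and C7-O10 forms. C11-N3 drops to a single bond. N3 stays bonded to O10, and both formal charges are gone from the drawing. The reacting atoms form a ring of five atoms at the transition state: C11, N3, O10, C7 and C6.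

The end is again one molecule, `[CH3:6][CH2:11][NH:3][O:10][C:7](N)=O`. C6 and C11 make up an ethyl group on N3, N3 keeps its hydrogen, and O10 links N3 to C7. C7 keeps its carbonyl oxygen and its amino group, now with O10 in the place of the methyl carbon.

Set the two drawings side by side. Each joins two molecules into one, and each side of each arrow holds seven heavy atoms. Each makes one new carbon-carbon bond. Each gives up one double bond: carbon-carbon in propene, carbon-nitrogen in the charged chain of the second reaction. From there they part. The first reaction opens a ring and builds a new carbon-nitrogen double bond; the second has no ring on either side and builds no new double bond. The second reaction carries formal charges on its left side, and the first has none on either side. What moves is a hydrogen in the first reaction and a methyl group in the second. Every hydrogen of the second reaction ends on the atom that held it at the start.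

Counting off the two drawings, one or more of the bonds that form or break in the first reaction end at a hydrogen atom, in the second reaction none does; both start from two molecules and end as one; the two are paired because their electronic barriers lie within 5.0 kcal/mol, their heavy atoms within three, they share no molecule and are not of one class.

The level is ωB97M-V/def2-TZVP on geometries from B3LYP-D3(BJ)/def2-SVP in the gas phase throughout; each barrier is counted from the separated molecules. A frequency calculation at B3LYP-D3(BJ)/def2-SVP gives the zero-point and thermal terms; the temperature is 298.15 K.

For the first reaction, in kcal/mol: 68.1 in electronic energy, 65.7 with zero-point energy, 65.1 as an enthalpy, 77.7 as a free energy (harmonic, 1 atm), 75.9 as a free energy (low modes after Grimme, 1 M).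

For the second reaction, in kcal/mol: 65.5 in electronic energy, 66.0 with zero-point energy, 65.0 as an enthalpy, 79.5 as a free energy (harmonic, 1 atm), 77.1 as a free energy (low modes after Grimme, 1 M).

Count the molecules left of each arrow: propene and the ring compound in the first reaction, the charged chain and acetamide in the second. At 298.15 K a move of the standard state from 1 atm to 1 M takes 1.9 kcal/mol (RT ln 24.46) off both free-energy barriers: two molecules become one saddle point in each reaction. Apart from the standard state, the last step moves the first reaction's barrier by +0.1 and the second's by -0.5 kcal/mol: the low modes' treatment after Grimme.

The first reaction's barrier is the higher by 2.6 kcal/mol in electronic energy and the lower by 1.2 kcal/mol in free energy (low modes after Grimme, 1 M): the two have changed places. Zero-point energy gives -2.9, the step to enthalpy +0.4, the step to free energy -1.9 and the last step +0.6 kcal/mol to the first reaction's barrier less the second's: in sum -3.8 kcal/mol, from +2.6 kcal/mol in electronic energy to -1.2 kcal/mol in free energy (low modes after Grimme, 1 M); a plus raises the first reaction's barrier against the second's. The largest of the four parts is that of zero-point energy; among pairs of this kind (a hydrogen at the changing bonds in one reaction alone; both from two molecules to one) drawn as this one is, computed alike, in which one step leads at all, it is that step in 57 of every 100; zero-point energy and the last step pull against each other. Adding zero-point energy moves the first reaction's barrier by -2.4 and the second reaction's by +0.5 kcal/mol: the first reaction's step is the lower by 2.9 kcal/mol.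

C13-H13 sits on the methyl group that N14 carries in the ring. Over both drawings, the first reaction has twelve modes above 2,500 cm-1 in the two separate molecules and eleven at the saddle point; the second has eight and eight; in both the first count equals the number of bonds to hydrogen atoms; the first reaction has one such mode fewer at its saddle point and one bond to hydrogen that breaks, C13-H13; the second reaction has none fewer and none that breaks. Stretches of the bonds to hydrogen stand on one side of the count and everything else on the other: the first reaction's zero-point step has -4.2 from the modes above 2,500 cm-1 and +1.8 kcal/mol from all other modes together, the second's +0.1 and +0.4 kcal/mol: the part of the modes above 2,500 cm-1 is the lower in the first reaction, by 4.3 kcal/mol. Of the two drawings, the first reaction alone shifts a hydrogen between two carbons, and as in 67 of 100 pairs of this kind, the reaction with a hydrogen among the atoms whose bonds form or break has the lower zero-point step; this share is counted over all pairs of the kind, and asks only which zero-point step is the lower. In the first reaction one stretch of a bond to hydrogen, a mode above 2,500 cm-1, is there in the two separate molecules and not at the saddle point: that of the bond that breaks; its zero-point energy comes off the barrier; of the 4.3 kcal/mol that the modes above 2,500 cm-1 put between the two zero-point steps, all other modes together take back 1.4 kcal/mol.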